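In `Fc1c(F)c(F)c([C:6]#[N+:8][S-:7])c(F)c1F`, a pentafluorophenyl ring is bonded to C6, and C6 is triply bonded to N8, which carries the formal positive charge; next to N8 stands S7, which carries the formal negative charge. In `C[C:9]#[C:3]CO`, C3 and C9 are the two ends of a carbon-carbon triple bond: C9 bears a methyl group and C3 bears a hydroxymethyl group. The two ends of that triple bond carry different groups, and the drawing fixes which end meets which atom.

The reaction as drawn is `Fc1c(F)c(F)c([C:6]#[N+:8][S-:7])c(F)c1F.C[C:9]#[C:3]CO>>C[c:9]1[s:7][n:8][c:6](-c2c(F)c(F)c(F)c(F)c2F)[c:3]1CO`. As drawn, from left to right, this step is a 1,3-dipolar cycloaddition of a nitrile sulfide to an alkyne.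

Two bonds form, C6-C3 and S7-C9. The product as drawn holds a new five-membered ring in which sulfur and nitrogen are neighbours, and its three carbons bear the pentafluorophenyl ring, the hydroxymethyl group and the methyl group. The hydroxyl oxygen and the fluorine atoms take no part in the bonds that form. What the drawings leave open is the height of the path and the place of its transition state.

Throughout, the level is B3LYP-D3(BJ)/def2-SVP in the gas phase and the energies are given in electronic energy, unless something else is named; a barrier is counted from the complex of the two partners. For the bonds, the bond orders are of Wiberg's kind, in the IAO basis. The account now turns to the stretch of the path in which the bonds change, and the atoms to watch are C6 and C3, and S7 and C9. What separates C6 from C3, and S7 from C9, at a point near the start of that stretch? 1% into the stretch of the path in which the bonds change, the electronic energy at B3LYP-D3(BJ)/def2-SVP in the gas phase stands at 13.6 kcal/mol above the complex of the two partners; C6-C3 is 2.63 Å long (bond order 0.06), S7-C9 is 2.92 Å long (0.07).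

Where does the transition state lie? The transition state lies at 22% of the stretch of the path in which the bonds change. Judged by how far the bond changes have come, the transition state is early.

How high is the transition state? The climb comes out as an 18.0 kcal/mol barrier in electronic energy above the complex of the two partners at B3LYP-D3(BJ)/def2-SVP in the gas phase. Beside it stands a 19.2 kcal/mol barrier in electronic energy above the complex of the two partners at ωB97M-V/def2-TZVP//B3LYP-D3(BJ)/def2-SVP in the gas phase. The path runs in one stage.

What lengths and bond orders do C6-C3 and S7-C9 have at the next point to look at? 25% into the stretch of the path in which the bonds change, the electronic energy at B3LYP-D3(BJ)/def2-SVP in the gas phase stands at 17.9 kcal/mol above the complex of the two partners; C6-C3 is 2.26 Å long (bond order 0.27), S7-C9 is 2.71 Å long (0.26). The point at 25% of that stretch is not the path's end: its energy stands 85.1 kcal/mol above the minimum at the product end of the path. For the step as a whole, the calculation gives a -67.2 kcal/mol reaction energy in electronic energy between the minima at the two ends of the path at B3LYP-D3(BJ)/def2-SVP in the gas phase. B3LYP-D3(BJ)/def2-SVP puts this step's reaction energy too high: on the same geometries ωB97M-V/def2-TZVP gives -78.3 kcal/mol.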